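The reacting atoms can be read off the drawing, `N#CC[N:6]=[N+:9]=[N-:7].C[C:4]#[C:3]C1CCC1>>C[c:4]1[n:6](CC#N)[n:9][n:7][c:3]1C1CCC1`. On the azide, N6 bears a methylene group, and that methylene carries the cyano group. N9 is the central nitrogen, with the formal positive charge, and N7 is the terminal nitrogen, with the formal negative charge and no substituent of its own. On the alkyne, C4 bears a methyl group and C3 bears a cyclobutyl group, so the two alkyne carbons differ in their neighbours, and so do the two ends of the azide. The drawing pairs them in one way: N6 joins C4 and N7 joins C3. Two bonds form, N6-C4 and N7-C3, and each links one end of the azide to one alkyne carbon. In the product as drawn, the methylene with its cyano group stays on N6, the methyl group stays on C4 and the cyclobutyl group stays on C3. C4-C3 is a triple bond in the alkyne and a ring bond in the product. N9-N7 is a ring bond there too. The azide chain of N6, N9 and N7 supplies three ring atoms, and C4 and C3 supply the other two. The new ring holds five atoms, three nitrogens and two carbons.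

As drawn, from left to right, this step is a 1,3-dipolar cycloaddition of an azide to an alkyne.

The drawing fixes which atoms end up connected. Distances along the path and energies are matters for the calculation. Two conventions apply from here on. The level is B3LYP-D3(BJ)/def2-SVP in the gas phase, the energies are given in electronic energy and a barrier is counted from the complex of the two partners, unless something else is named. The charges are IAO charges and the bond orders are of Wiberg's kind, in the IAO basis.

How far apart are N6 and C4, and N7 and C3, near the start of the stretch in which the bonds change? 3% of the way along the stretch of the path in which the bonds change, the electronic energy at B3LYP-D3(BJ)/def2-SVP in the gas phase lies 14.3 kcal/mol above the complex of the two partners; N6-C4 measures 2.50 Å (bond order 0.07), N7-C3 measures 2.47 Å (0.08).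

Where does the transition state lie on this path? 28% of the stretch of the path in which the bonds change lies before the transition state. How high does it stand? Reaching it takes a 19.3 kcal/mol barrier in electronic energy above the complex of the two partners at B3LYP-D3(BJ)/def2-SVP in the gas phase. Beside that value stands a 23.5 kcal/mol barrier in electronic energy above the complex of the two partners at ωB97M-V/def2-TZVP//B3LYP-D3(BJ)/def2-SVP in the gas phase. How far have the bond changes come at that point? Judged by how far the bond changes have come at the transition state, 21% on average (under 40% early, over 60% late), the transition state is early; the per cent of the stretch says where it lies on the way, which is another measure. The path has a single stage.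

The atoms to look at again are N6, C4, N7 and C3, which the drawn product holds in its ring. How far apart do they stand at the close of the stretch? 99% of the way along the stretch of the path in which the bonds change, the electronic energy at B3LYP-D3(BJ)/def2-SVP in the gas phase lies 47.4 kcal/mol below the complex of the two partners; N6-C4 measures 1.45 Å (bond order 1.15), N7-C3 measures 1.40 Å (1.25). From the point at 99% of that stretch the energy has 21.2 kcal/mol yet to fall to the minimum at the product end of the path. The step has a reaction energy of -68.6 kcal/mol in electronic energy between the minima at the two ends of the path at B3LYP-D3(BJ)/def2-SVP in the gas phase.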